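At one end of `COC(=O)/C=C/c1cccc(N(Cc2c[c:4](C#N)[c:6](-[c:1]3[c:2]([Cl:8])cc(N(C)C)c[cH:5]3)[cH:7]c2)C(=O)C2CCCCC2)c1`, molecule A, stands a methyl ester, joined through an alkene to a benzene ring. That ring carries a nitrogen bearing a cyclohexanecarbonyl group and a benzylic methylene, and the methylene leads to a second benzene ring, whose C6 is bonded to C1 of a third benzene ring with a dimethylamino group opposite C1. The bond C1-C6 is the moving part. `CC(C)(O)c1cnn2c(-c3cc[c:16]([F:9])[c:14](-[c:12]4[cH:11]cnc[c:13]4C#N)[cH:10]3)cnc2n1`, molecule B, opens at a tertiary alcohol on the six-membered ring of a fused pair of nitrogen-containing rings, the other ring being five-membered. The five-membered ring leads to a benzene ring, whose C14 is bonded to C12 of a pyridine ring, with the ring nitrogen opposite C12. The bond C14-C12 is the moving part. Both axes join two six-membered aromatic rings, with a halogen on one ring and a cyano group on the other; they part in the identity of the halogen and in the pyridine nitrogen of molecule B. Each shows a rotation about the bond linking two aromatic rings, through the flat form. The calculation follows each axis from one minimum across to the other. A neural network potential named OrbMol v2 supplied both geometries and energies. Molecule A comes first. Next to the axis of molecule A, C2 bears a chlorine, C5 bears a hydrogen, C4 bears a cyano group and C7 bears a hydrogen. At the saddle point C2 of molecule A faces C7 and C5 faces C4. The twist of one ring against the other of molecule A goes from about 55° at the start to 2° at the saddle point and to about 45° at the end. Energies are gas-phase electronic energy, counted from the starting minimum. The passage of these flanking atoms meets a 12.1 kcal/mol barrier for molecule A. A single starting conformer stands behind each barrier. Where C2 of molecule A passes C7, the nearest approach is Cl8···H7 at 2.22 Å. Counted from the start, the final form of molecule A is 2.1 kcal/mol higher. The second structure follows. Next to the axis of molecule B, C16 bears a fluorine, C10 bears a hydrogen, C13 bears a cyano group and C11 bears a hydrogen. In the flat form of molecule B C16 lines up with C11, and C10 with C13. At the start the angle between the two ring planes of molecule B is about 50°, at the transition state 0°, at the end about 50°. This passage crosses a saddle point 6.4 kcal/mol above the start for molecule B. Where C16 of molecule B passes C11, F9···H11 closes to 1.98 Å at the transition state. The end of molecule B lies 1.0 kcal/mol above the start. The potential mimics ωB97M-V/def2-TZVPD. Both paths run about the one axis marked in each structure. Each molecule has a single computed saddle point here, and others may exist. Set side by side, the two axes give one comparison. Molecule B passes over a barrier 5.7 kcal/mol lower than that of molecule A. Molecule A brings an ester, an amide and a cyclohexane ring; molecule B brings a tertiary alcohol and the fused rings. These molecules differ in more than the groups beside the axis.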